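Two bonds have to be made in `C/[N+:7]([O-:6])=[CH:8]/C1CC1.c1coc([C:3]#[N:9])n1>>C[N:7]1[O:6][C:3](c2ncco2)=[N:9][C@H:8]1C1CC1`: C8-N9 and O6-C3. Nothing has to be broken outright. Take the left side one partner at a time. In `C/[N+:7]([O-:6])=[CH:8]/C1CC1` the nitrogen N7 carries the positive charge, a methyl group and the oxygen O6, which holds the negative charge. N7 is double-bonded to C8, and C8 bears the cyclopropyl ring. In `c1coc([C:3]#[N:9])n1` the cyano group is C3 triple-bonded to N9. That group hangs on a five-membered ring with one oxygen and one nitrogen in it, at the carbon between those two.

The right side, `C[N:7]1[O:6][C:3](c2ncco2)=[N:9][C@H:8]1C1CC1`, shows where each atom ends up. The product holds a new five-membered ring. Its atoms run N7, O6, C3, N9, C8 and back to N7. N7 and O6 carry no charge any more. C8-N7 drops to a single bond. N9-C3 is a double bond on this side of the arrow. The methyl group stays on N7, the cyclopropyl ring on C8, and the other ring on C3.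

As drawn, from left to right, this step is a 1,3-dipolar cycloaddition of a nitrone to a cyano group. Along the path the bonds change in one stage. What a chemist planning this wants to know is how high the pass is and where it sits. Two pairs of atoms carry the story: C8 with N9, and O6 with C3. Bond orders are Wiberg bond orders in the IAO basis and charges are IAO charges. What follows is electronic energy at B3LYP-D3(BJ)/def2-SVP in the gas phase, with each barrier counted from the complex of the two partners, wherever nothing else is named.

Those two pairs are the ones to read here. At 3% of the stretch of the path in which the bonds change, the electronic energy at B3LYP-D3(BJ)/def2-SVP in the gas phase is 7.8 kcal/mol above the complex of the two partners, with C8-N9 at 2.66 Å (bond order 0.04), O6-C3 at 2.42 Å (0.08).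

Where does the transition state lie? The transition state lies at 56% of the stretch of the path in which the bonds change. How high is it? The climb comes out as a barrier of 19.0 kcal/mol at B3LYP-D3(BJ)/def2-SVP in the gas phase, in electronic energy, above the complex of the two partners, with a barrier of 19.2 kcal/mol at ωB97M-V/def2-TZVP//B3LYP-D3(BJ)/def2-SVP in the gas phase, in electronic energy, above the complex of the two partners beside it. How far have the two forming bonds come there? The two forming bonds have made 39% of their change in bond order at the transition state, on average: by that measure (under 40% early, over 60% late) it is early; where it lies on the way, in per cent of the stretch, is another measure.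

On the other side of the pass, C8 with N9 and O6 with C3 are again the atoms to read. At 74% of the stretch of the path in which the bonds change, the electronic energy at B3LYP-D3(BJ)/def2-SVP in the gas phase is 12.7 kcal/mol above the complex of the two partners, with C8-N9 at 1.90 Å (bond order 0.62), O6-C3 at 1.61 Å (0.74). At 74% of that stretch the path is not yet at its end: the energy there lies 27.7 kcal/mol above the minimum at the product end of the path. The whole step has a -15.0 kcal/mol reaction energy at B3LYP-D3(BJ)/def2-SVP in the gas phase, in electronic energy, between the minima at the two ends of the path.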